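The two starting molecules are the nitrile oxide `N#C[C:5]#[N+:6][O-:4]` and the fluorinated quinone `O=C1C=C(F)C(=O)[CH:8]=[CH:9]1`. In the nitrile oxide, C5 bears a cyano group and is joined to N6, which carries the formal positive charge and is bonded to the negatively charged O4. The quinone is a six-membered ring with two carbonyl groups and two ring double bonds. One double bond, C8-C9, has a hydrogen on each carbon. The other, drawn with its own labels in `O=C1C=CC(=O)[CH:7]=[C:1]1F`, joins C1, which bears the fluorine, to C7, which bears a hydrogen. The carbonyl carbon next to C8 is also bonded to the fluorine-bearing carbon, and the carbonyl carbon next to C9 is not.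

Each of the four paths makes one carbon-carbon bond from C5 and one carbon-oxygen bond from O4. On path 2, C5-C8 forms and O4-C9 forms, giving `N#C[C:5]1=[N:6][O:4][C@@H:9]2C(=O)C=C(F)C(=O)[C@H:8]12`. On path 1, C5-C9 forms and O4-C8 forms, giving `N#C[C:5]1=[N:6][O:4][C@@H:8]2C(=O)C(F)=CC(=O)[C@H:9]12`. On path 3, C5-C1 forms and O4-C7 forms, giving `N#C[C:5]1=[N:6][O:4][C@H:7]2C(=O)C=CC(=O)[C@@:1]12F`, with C5 and fluorine on one carbon. On path 4, C5-C7 forms and O4-C1 forms, giving `N#CC1=NO[C@]2(F)C(=O)C=CC(=O)[C@H]12`, with oxygen and fluorine on one carbon. In every path the reacting atoms form a ring of five atoms at the transition state.

From the structures alone, the forecaster reasoned that a substituent on C1 would encumber approach to the fluorinated double bond. It reasoned that the fluorine lone pair would blunt the electrophilic bias given by the flanking carbonyl groups, so paths 3 and 4 were expected to have barriers above those of paths 1 and 2. Within the unsubstituted bond, the forecaster argued that donation from fluorine would relieve the pull of the carbonyl group next to C9. C9 should then be the more electrophilic end and take C5, and path 1 was expected to come below path 2. Within the fluorinated bond, the forecaster thought that inductive withdrawal would gather acceptor character on C1, so C5 should go there. Path 4 was expected to have the highest barrier of the four.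

For what follows, energies are given in electronic energy at ωB97M-V/def2-TZVP//B3LYP-D3(BJ)/def2-SVP in the gas phase, unless something else is named, and a barrier is counted from the separated molecules. On the order of the barriers: the blind forecast that the barriers would rise in the order path 1, path 2, path 3 and path 4 does not hold: in rising order of the barrier in electronic energy above the separated molecules at ωB97M-V/def2-TZVP//B3LYP-D3(BJ)/def2-SVP in the gas phase: path 1, 12.8 kcal/mol, and path 2, 13.1 kcal/mol, and path 4, 13.5 kcal/mol, about the same; path 3, 17.2 kcal/mol.

The geometries of the four saddle points come next. The optimised structure of path 2 has 2.18 Å for C5-C8 and 2.29 Å for O4-C9 at the transition state of path 2. Path 1 shows 2.16 Å for C5-C9 and 2.32 Å for O4-C8 at the transition state of path 1. For path 3 the calculation finds 2.13 Å for C5-C1 and 2.26 Å for O4-C7 at the transition state of path 3. Path 4 comes to 2.16 Å for C5-C7 and 2.35 Å for O4-C1 at the transition state of path 4.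

How far have the new bonds come at these points? Here the bond orders are of Wiberg's kind, in the IAO basis, at B3LYP-D3(BJ)/def2-SVP. On path 2, C5-C8 has made 31% of its change in bond order at the transition state of path 2, and O4-C9 has made 25% of its change in bond order. On path 1, C5-C9 has made 32% of its change in bond order at the transition state of path 1, and O4-C8 has made 24% of its change in bond order. On path 3, C5-C1 has made 34% of its change in bond order at the transition state of path 3, and O4-C7 has made 27% of its change in bond order. On path 4, C5-C7 has made 31% of its change in bond order at the transition state of path 4, and O4-C1 has made 19% of its change in bond order. As to position along the path, the transition state is early in all four paths.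

The product sides are compared as follows, in rising order of the reaction energy in electronic energy between the separate, relaxed molecules of the two sides at ωB97M-V/def2-TZVP//B3LYP-D3(BJ)/def2-SVP in the gas phase: path 4, -46.7 kcal/mol; path 1, -40.9 kcal/mol, and path 2, -40.6 kcal/mol, about the same; path 3, -37.1 kcal/mol.

Back at the barriers, the computed gaps are taken from path 1. For the fluorinated bond with C5 on C1, the barrier in electronic energy above the separated molecules at ωB97M-V/def2-TZVP//B3LYP-D3(BJ)/def2-SVP in the gas phase of path 3 lies 4.4 kcal/mol above that of path 1. For the reversed orientation on that bond, the barrier in electronic energy above the separated molecules at ωB97M-V/def2-TZVP//B3LYP-D3(BJ)/def2-SVP in the gas phase of path 4 and that of path 1 lie 0.7 kcal/mol apart, which counts as about the same. For the two orientations on C8-C9, the barrier in electronic energy above the separated molecules at ωB97M-V/def2-TZVP//B3LYP-D3(BJ)/def2-SVP in the gas phase of path 2 and that of path 1 lie 0.3 kcal/mol apart, which counts as about the same. In the calculation, path 1 and path 2 lie too close to name a winner.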